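`N#CC[C:7]#[N+:4][S-:3].C/[N:8]=[CH:5]/CC(F)F`

What does this step build from its two partners, and how does it stand within its class? In the nitrile sulfide, C7 carries a cyanomethyl group and is triply bonded to N4, which bears the formal positive charge; S3, joined to N4, bears the formal negative charge. In the imine, C5 and N8 are doubly bonded; C5 carries one hydrogen and a methylene group linked to a difluoromethyl end, and N8 carries a methyl group. With its labels, the step is drawn as `N#CC[C:7]#[N+:4][S-:3].C/[N:8]=[CH:5]/CC(F)F>>C[N:8]1[S:3][N:4]=[C:7](CC#N)[C@H:5]1CC(F)F`. As drawn, from left to right, this step is a 1,3-dipolar cycloaddition of a nitrile sulfide to an imine. This way round is one of two ways in which these two partners could add; calculation alone does not settle which way such partners take in an experiment.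

The left side holds two separate molecules, and the right side holds one neutral molecule with a ring of five atoms: N8, S3, N4, C7 and C5. Two bonds form. C7-C5 is a new bond between the two carbon ends, and S3-N8 is a new bond between the sulfur and the imine nitrogen. No drawn connection is lost. C5-N8 drops to a single bond, and C7-N4, triple on the left, is drawn double in the ring. The formal charges on N4 and S3 are absent from the product as drawn. C5 bears four different substituents there, namely hydrogen, N8, C7 and the fluorinated side chain, and the product is drawn with one defined configuration at this stereocentre.

One set of geometries, optimised at B3LYP-D3(BJ)/def2-SVP, serves both levels; the comparison is of electronic energies in the gas phase; each reaction energy is taken between the separate, relaxed molecules of the two sides. From B3LYP-D3(BJ)/def2-SVP to B3LYP-D3(BJ)/def2-TZVP this step's reaction energy goes from -36.0 kcal/mol to -34.0 kcal/mol: a shift of +2.0 kcal/mol. Among the 69 steps counted for this class, the median shift is +5.1 kcal/mol, with eight of ten between +3.6 kcal/mol and +6.6 kcal/mol; not among those counted, this step lies under that span. As to a further step of the class, add 5.1 kcal/mol to the value at B3LYP-D3(BJ)/def2-SVP, and the result estimates that step's reaction energy at B3LYP-D3(BJ)/def2-TZVP, give or take 1.5 kcal/mol (how far that span reaches from its median); it is the shift's spread that the margin measures: how near either level comes to the true value is another matter. This step by the rule: -36.0 kcal/mol plus 5.1 kcal/mol comes to -30.9 kcal/mol, against -34.0 kcal/mol at B3LYP-D3(BJ)/def2-TZVP, 3.1 kcal/mol away, outside the margin. B3LYP-D3(BJ)/def2-TZVP puts this step's reaction energy too high: on the same geometries ωB97M-V/def2-TZVP gives -45.1 kcal/mol.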